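`C[c:2]1[nH][c:6](N)[n:8][cH:9]1`

The new bond lies in a ring of three atoms: C2, C6 and the ring nitrogen that carries a hydrogen and is joined to both carbons. In `C[c:2]1[nH][c:6](N)[n:8][cH:9]1` these three sit side by side in a five-membered ring, with C9 and N8 making up the other side. To reach `C[C:2]12N[C:6]1(N)[N:8]=[CH:9]2`, a new bond C6-C2 forms across the ring. The five-membered ring is thereby cut into a three-membered and a four-membered ring that share this bond. The whole step reads `C[c:2]1[nH][c:6](N)[n:8][cH:9]1>>C[C:2]12N[C:6]1(N)[N:8]=[CH:9]2`.

The second member is `C[c:2]1[nH][c:6](N)[n:8][c:9]1N`, and it gives `C[C:2]12N[C:6]1(N)[N:8]=[C:9]2N`. One thing is changed: the hydrogen on C9 is replaced by an amino group. C9 itself takes no part in the new bond. It is joined directly to C2, one end of that bond, and to N8.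

What does a group next to the closing bond do to the height of the barrier? How long is the new bond at the top of the climb in each member? Where does the step end in energy?

A word on the numbers comes before them: energies are given in electronic energy at ωB97M-V/def2-TZVP//B3LYP-D3(BJ)/def2-SVP in the gas phase, unless something else is named, and a barrier is counted from the minimum at the reactant end of the path. The calculation gives a plain result for the swap: going from the hydrogen member to the amino member lowers the barrier in electronic energy above the minimum at the reactant end of the path at ωB97M-V/def2-TZVP//B3LYP-D3(BJ)/def2-SVP in the gas phase by 15.3 kcal/mol, from 92.8 kcal/mol to 77.5 kcal/mol.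

Now to the transition states and the new bond in them. The calculation gives C6-C2 measuring 1.73 Å at the transition state of the hydrogen member. For the other member it gives C6-C2 measuring 1.76 Å at the transition state of the amino member. As for the place of the saddle point on the path, the transition state is central in both members.

Then the end of the step. According to the calculation, the reaction energy in electronic energy between the minima at the two ends of the path at ωB97M-V/def2-TZVP//B3LYP-D3(BJ)/def2-SVP in the gas phase for the amino member, 66.7 kcal/mol, is lower than that for the hydrogen member, 80.6 kcal/mol.

The barriers can also be read at the method used for the geometries themselves. There the calculation gives a barrier of 97.3 kcal/mol in electronic energy above the minimum at the reactant end of the path at B3LYP-D3(BJ)/def2-SVP in the gas phase for the hydrogen member. The same calculation gives a barrier of 81.5 kcal/mol in electronic energy above the minimum at the reactant end of the path at B3LYP-D3(BJ)/def2-SVP in the gas phase for the amino member.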